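Student: How would you size up this acetyl shift from the drawn structures alone, and how close does such an estimate come to the calculation?

Tutor: Let us start where a forecaster started who saw only the structures. The reactant is `[H]/N=[C:4](/[C:2](N)=[O:3])[C:5](C)=O` and the product is `C[C:5](=O)[O:3][C:2](N)=[C:4]=N`. The acetyl carbon C5 sits on the imine carbon C4, and next to C4 stands the amide carbon C2 with its oxygen O3. In the step C4-C5 breaks and C5-O3 forms, so the acetyl group moves from carbon to oxygen. The reacting atoms C4, C2, O3 and C5 form a ring of four atoms at the transition state.

The forecaster's first thought was that a four-membered arrangement of this kind should be costly. It reasoned that C5 would have to be partly bonded to C4 and to O3 at once, with poor overlap at C5. The forecaster pictured the acetyl carbonyl as twisted out of conjugation, and it thought that the amide carbonyl would have to rehybridize as electron density flows from O3 to C5. Two helpers were expected to soften this. The forecaster argued that the amino group on C2 would push electron density onto O3. It also reasoned that the imine nitrogen on C4 would take up the negative character developing at C4 as the acetyl group leaves. The forecaster judged that these aids would not remove the cost of the small ring, and it expected the product to lack the conjugation of the reactant. From all this the forecaster concluded that the barrier should be high.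

For the geometry, the forecaster expected both partial bonds at C5 to be long. It reasoned that attack of an oxygen on a carbonyl carbon should begin from a distance beyond the final bond length. The forecaster assumed that the two partial bonds would be stretched to a like degree, and it inferred that the heavy atoms would stand about midway between their two arrangements. A central transition state was therefore what it guessed.

Now to the calculation, and first a word on conventions: unless something else is named, an energy here is an electronic energy at ωB97M-V/def2-TZVP on geometries from B3LYP-D3(BJ)/def2-SVP in the gas phase, and a barrier is counted from the minimum at the reactant end of the path. The climb comes out as a barrier of 62.5 kcal/mol in electronic energy above the minimum at the reactant end of the path at ωB97M-V/def2-TZVP//B3LYP-D3(BJ)/def2-SVP in the gas phase. On that height, the blind forecast of 45.0 kcal/mol for the barrier in electronic energy above the minimum at the reactant end of the path at ωB97M-V/def2-TZVP//B3LYP-D3(BJ)/def2-SVP in the gas phase lies 17.5 kcal/mol under the calculated value.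

Next, the new bond to oxygen. The optimised saddle point has C5-O3 measuring 1.54 Å at the transition state, and for reference the same path shows C5-O3 measuring 1.38 Å at the product end of the path. The blind forecast of 1.95 Å for C5-O3 at the transition state is 0.41 Å longer than the calculated value.

Then the bond that the acetyl group gives up. The path starts with C4-C5 measuring 1.54 Å at the reactant end of the path, and the calculation finds C4-C5 measuring 2.47 Å at the transition state. For this distance, the forecast of 2.05 Å for C4-C5 is 0.42 Å shorter than the calculated value.

The remaining question is where on the path the saddle point stands, and bond orders speak to that. Here by bond order is meant the Wiberg bond order in the IAO basis, by charge the IAO charge, at B3LYP-D3(BJ)/def2-SVP. In these terms C5-O3 has covered 70% of the way to its product bond order at the transition state, and C4-C5 has covered 84% of the way to its product bond order. Over the pair, the two forming and breaking bonds have made 77% of their change in bond order on average. Regarding the position of the saddle point, the blind forecast that the transition state would be central does not hold: the transition state is late.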